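`O=[c:9]1[o:5][n:4][c:7](-[c:6]2ccccn2)[o:8]1>>O=[C:9]=[O:5].c1cc[c:6]([N:4]=[C:7]=[O:8])nc1`

`N#Cc1cc[c:6](-[c:7]2[n:4][o:5][c:9](=O)[o:8]2)cc1>>N#Cc1cc[c:6]([N:4]=[C:7]=[O:8])cc1.O=[C:9]=[O:5]`

The pair shown is made of two reactions of a single class: each time, from left to right as drawn, a loss of carbon dioxide from a dioxazolone to an isocyanate (the Lossen type).

One group separates the two structures: the group on C7 is 2-pyridyl in the 2-pyridyl member and 4-cyanophenyl in the 4-cyanophenyl member. On the left-hand side of each reaction stands one molecule, a dioxazolone: a five-membered ring running C7, N4, O5, C9, O8 and back to C7, with a carbonyl oxygen on C9. On the right-hand side stand two molecules: carbon dioxide, which holds C9 and O5, and an isocyanate, which holds the chain N4, C7, O8. The right-hand side has one new bond, C6-N4. Gone from it are C6-C7, N4-O5 and C9-O8. C7-O8 rises to a double bond, and O5-C9 rises to a double bond. The changed group is attached through C6, an atom whose bonds change: C6 stands on C7 on the left-hand side and on N4 on the right-hand side. In the 2-pyridyl member the ring nitrogen is next to C6. In the 4-cyanophenyl member the cyano group stands on the ring carbon opposite C6, away from the atoms whose bonds change.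

A difference of 1.0 kcal/mol or less is too close to call; above that, the lower reaction energy is the more negative or less positive one; what is compared throughout is the electronic reaction energy at B3LYP-D3(BJ)/def2-SVP; structures are not part of the comparison: reactants and products are the gas-phase ones in both media; either member's reaction energy is a difference between the separate, relaxed molecules of the two sides: right-hand side less left-hand side. In the gas phase the reaction energy of the 2-pyridyl member is -47.1 kcal/mol and that of the 4-cyanophenyl member -42.8 kcal/mol, so that the 2-pyridyl member lies 4.3 kcal/mol lower. The 2-pyridyl member's reaction energy in a conductor-like polarizable continuum model of acetonitrile amounts to -44.9 kcal/mol, the 4-cyanophenyl member's to -42.2 kcal/mol; the difference comes to 2.7 kcal/mol, and the lower value belongs to the 2-pyridyl member. On paper, the 4-cyanophenyl member's reaction forwards and the 2-pyridyl member's backwards add up to an exchange, whose energy is the 4-cyanophenyl member's reaction energy less the 2-pyridyl member's. Putting the conductor-like model of acetonitrile in place of the gas phase shifts the 2-pyridyl member's reaction energy by +2.2 kcal/mol and the 4-cyanophenyl member's by +0.6 kcal/mol; that takes the difference from +4.3 kcal/mol to +2.7 kcal/mol: a change of 1.6 kcal/mol. Within the class (269 counted pairs from 190 reactions), one reaction energy shifts by 1.1 kcal/mol and a pair's difference by 0.2 kcal/mol (median sizes); in eight pairs out of ten the difference changes by 0.5 kcal/mol at most; a lower member is named in the gas phase in 104 pairs; in the conductor-like model of acetonitrile that member stays lower in 96, gives way in none, and the call is too close in 8; this pair is one of the pairs counted for the class. Looking ahead to the next pair of this class, the difference in the gas phase is kept as the estimate in the conductor-like model of acetonitrile, with 0.5 kcal/mol either way covering eight cases out of ten; the ranking is kept in 96 of 104 ranked pairs; for a single reaction energy the median shift is 1.1 kcal/mol: at least twice a difference's 0.2 kcal/mol; the counts compare one setting with the other and give no verdict on the continuum model. Held against that rule, this pair's difference changes by 1.6 kcal/mol, outside the rule's 0.5 kcal/mol; in the gas phase as in the conductor-like model of acetonitrile, the lower reaction energy belongs to the 2-pyridyl member.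

How often such an estimate holds was counted on some computed cases of the class; for further cases it may hold less often.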